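`Cl[C:3]1=[CH:7]C[CH:2]=[CH:6]1.CC1(C)CC(C)(C)[C:9]1=[S:1]`

How far apart do the two barriers of this step lie, and what margin do I keep for a further step of the same class?

Let us take it slowly and start with the groups around the reacting atoms. The thione carbon C9 holds the sulfur S1 by a double bond, and it belongs to a four-membered ring, where each of its two ring neighbours bears two methyl groups. The other molecule is a cyclopentadiene with a chlorine on C3, an inner carbon of the diene. C3 is bonded to the diene end C7. The second inner carbon, C6, bears a hydrogen and is bonded to the other diene end, C2. C7 and C2 each bear one hydrogen, and the methylene group of the five-membered ring links them.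

The reaction as drawn is `Cl[C:3]1=[CH:7]C[CH:2]=[CH:6]1.CC1(C)CC(C)(C)[C:9]1=[S:1]>>CC1(C)CC(C)(C)[C:9]12[C@H:7]1C[C@H:2]([CH:6]=[C:3]1Cl)[S:1]2`.

As drawn, from left to right, this step is a hetero-Diels-Alder reaction of a diene with a thiocarbonyl compound.

Now the bonds, one at a time. Two bonds form: C7-C9 forms between a diene end and the thione carbon, and C2-S1 forms between the other diene end and the sulfur. C9-S1 drops to a single bond. C7-C3 drops to a single bond, C6-C2 drops to a single bond, and C3-C6 rises to a double bond.

New in the product is a six-membered ring of C9, C7, C3, C6, C2 and S1, which the methylene group bridges, with C7 and C2 as its bridgeheads. C9 is now a spiro centre, shared with the four-membered ring.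

Both barriers count from the separated molecules, at B3LYP-D3(BJ)/def2-SVP, with geometries and harmonic frequencies of that level, as ideal gases at 298.15 K and 1 atm each; in this class two molecules meet at the saddle point.

A free energy of activation holds more than the electronic barrier: the changes in zero-point energy and thermal enthalpy, and the entropy change times minus the temperature.

For this step the calculation gives 8.8 kcal/mol in electronic energy and 25.2 kcal/mol in free energy: its correction is +16.4 kcal/mol.

By itself the entropy term is +15.3 kcal/mol: two molecules that moved freely are one unit at the saddle point, and that motion is now vibration.

+14.7 kcal/mol is the median correction over 148 of the class's steps, and +13.8 kcal/mol to +15.8 kcal/mol holds four in five of them; the step told here lies over that range.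

The class's lesson for a further step: electronic barrier plus 14.7 kcal/mol for the barrier in free energy; a margin of 1.1 kcal/mol covered at least four in five counted steps.

Checked on this step itself: 23.5 kcal/mol from the rule, 25.2 kcal/mol from the calculation, a distance of 1.7 kcal/mol, outside the margin.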